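`CO[C@@H:8]1[CH:3]=[CH:9][CH2:7][S:5]1(=O)=O`

A: Start with the groups on the drawn ring. C8 carries a methoxy group and is bonded to S5. C7, the other carbon on S5, is a plain methylene. C3 and C9 stand next to them, carry only hydrogen and share the ring double bond, while S5 itself bears two oxo oxygens. The reactant `CO[C@@H:8]1[CH:3]=[CH:9][CH2:7][S:5]1(=O)=O` is a five-membered ring.

B: What has to happen to it?

A: C8-S5 and C7-S5 break, and sulfur leaves with its two oxygens as sulfur dioxide. C8-C3 rises to a double bond, C9-C7 rises to a double bond, and C3-C9 drops to a single bond. What stays behind is the diene `[CH2:7]=[CH:9]/[CH:3]=[CH:8]\OC`, with the methoxy group still on C8.

B: With only these structures in hand, what would one look for?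

A: The forecaster reasoned that the extrusion is pericyclic and concerted, with the electrons of the breaking bonds and the ring double bond reorganising together. It expected one stage through a single transition state.

B: The two ends of the ring differ, though. What would that do?

A: The forecaster reasoned that the oxygen lone pair of the methoxy group would stabilise any electron deficiency developing at C8. C8-S5 should therefore change before C7-S5 along the path.

B: Where would the saddle sit, and what would set its height?

A: The transition state should lie roughly midway between reactant and product geometry. The forecaster argued that two strong bonds are lost and that the new conjugation offsets them only in part. It reasoned that the methoxy group should lower the barrier relative to the unsubstituted ring.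

B: Then let us walk the path. What are the terms?

A: For all that comes now, the level is B3LYP-D3(BJ)/def2-SVP in the gas phase and the energies are given in electronic energy, unless something else is named; a barrier is counted from the minimum at the reactant end of the path. The charges are IAO charges and the bond orders are of Wiberg's kind, in the IAO basis.

B: What do the bonds to sulfur look like at the lower end of the climb?

A: On those two bonds, 2% into the stretch of the path in which the bonds change, the electronic energy at B3LYP-D3(BJ)/def2-SVP in the gas phase stands at 4.1 kcal/mol above the minimum at the reactant end of the path; C8-S5 is 1.98 Å long (bond order 0.62), C7-S5 is 1.86 Å long (0.72).

B: Where is the top?

A: The calculation finds that the transition state comes at 45% of the stretch of the path in which the bonds change. That saddle point carries a barrier of 14.2 kcal/mol in electronic energy above the minimum at the reactant end of the path at B3LYP-D3(BJ)/def2-SVP in the gas phase. Beside it stands a barrier of 28.2 kcal/mol in electronic energy above the minimum at the reactant end of the path at ωB97M-V/def2-TZVP//B3LYP-D3(BJ)/def2-SVP in the gas phase.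

B: How does that compare with the forecast for the height and the location?

A: On the height, the blind forecast of 32.0 kcal/mol for the barrier in electronic energy above the minimum at the reactant end of the path at B3LYP-D3(BJ)/def2-SVP in the gas phase came out 17.8 kcal/mol too high. The blind forecast that the transition state would be central holds: judged by how far the bond changes have come, the transition state is central.

B: Now look just past the top, at the same two bonds. What do they show there?

A: Past the saddle point, 50% into the stretch of the path in which the bonds change, the electronic energy at B3LYP-D3(BJ)/def2-SVP in the gas phase stands at 14.0 kcal/mol above the minimum at the reactant end of the path; C8-S5 is 2.49 Å long (bond order 0.24), C7-S5 is 2.15 Å long (0.45).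

B: Do the two bonds change together, or one after the other?

A: For the two carbon-sulfur bonds, C8-S5 is half changed at 39% of the stretch of the path in which the bonds change, and C7-S5 is half changed at 54% of that stretch. The blind forecast that C8-S5 would change before C7-S5 along the path has the numbers leaning in its favour: they put C8-S5 ahead, though not by enough on every measure for a firm call.

B: And the shape of the whole path?

A: The forecast that the path would run in one stage holds: the path runs in one stage.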